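In `C[c:4]1[cH:3][cH:7]c(=O)o[cH:5]1` a methyl group sits on C4, while C3, C7 and C5 each carry hydrogen. C7 stands next to the carbonyl carbon, and C5 stands next to the ring oxygen. The ring of this molecule has six atoms, one of them oxygen, and the ester group forms part of it. The partner `C[C:1]#[C:8]Br` is an alkyne with a methyl group on C1 and bromine on C8, so its two carbons bear different groups.

The reaction as drawn is `C[c:4]1[cH:3][cH:7]c(=O)o[cH:5]1.C[C:1]#[C:8]Br>>C[C:4]1=[CH:3][C@H:7]2C(=O)O[C@@H:5]1[C:8](Br)=[C:1]2C`. As drawn, from left to right, this step is a Diels-Alder reaction of a 2-pyrone with an alkyne.

Two bonds form. C7-C1 joins the ring carbon beside the carbonyl carbon to the methyl-bearing alkyne carbon, and C5-C8 joins the ring carbon beside the oxygen to the bromine-bearing alkyne carbon. No bond breaks as drawn. C3-C4 rises to a double bond, C7-C3 and C4-C5 drop to a single bond, and the triple bond C1-C8 becomes a double bond. In the product `C[C:4]1=[CH:3][C@H:7]2C(=O)O[C@@H:5]1[C:8](Br)=[C:1]2C`, three links of two atoms each join C7 and C5: the ester unit, the pair C3 and C4, and the pair C1 and C8. Bromine stays on C8, and the methyl groups stay on C1 and C4.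

What follows is electronic energy at B3LYP-D3(BJ)/def2-SVP in the gas phase wherever nothing else is named, with each barrier counted from the complex of the two partners. Bond orders are Wiberg bond orders in the IAO basis and charges are IAO charges.

The atoms to look at along the path are C7 and C5, with their partners C1 and C8. At 26% of the stretch of the path in which the bonds change the electronic energy at B3LYP-D3(BJ)/def2-SVP in the gas phase is 25.1 kcal/mol above the complex of the two partners, with C7-C1 at 2.55 Å (bond order 0.15), C5-C8 at 2.24 Å (0.25).

Where along the path does the transition state lie? The transition state comes at 35% of the stretch of the path in which the bonds change.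

How high is this transition state? The step has a barrier in electronic energy above the complex of the two partners at B3LYP-D3(BJ)/def2-SVP in the gas phase that comes to 26.3 kcal/mol. Beside it stands a barrier in electronic energy above the complex of the two partners at ωB97M-V/def2-TZVP//B3LYP-D3(BJ)/def2-SVP in the gas phase that comes to 29.2 kcal/mol.

How far have the bond changes come at the transition state? Judged by how far the bond changes have come at the transition state, 31% on average (under 40% early, over 60% late), the transition state is early; the per cent of the stretch says where it lies on the way, which is another measure. In the calculation, along the path the bonds change in one stage.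

The bonds to look at next are again C7-C1 and C5-C8. At 98% of the stretch of the path in which the bonds change the electronic energy at B3LYP-D3(BJ)/def2-SVP in the gas phase is 16.8 kcal/mol below the complex of the two partners, with C7-C1 at 1.69 Å (bond order 0.87), C5-C8 at 1.54 Å (0.97). The point at 98% of that stretch is not the path's end: its energy stands 18.3 kcal/mol above the minimum at the product end of the path. The step has a reaction energy in electronic energy between the minima at the two ends of the path at B3LYP-D3(BJ)/def2-SVP in the gas phase that comes to -35.1 kcal/mol.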